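`O=c1o[cH:9][cH:1][cH:5][c:7]1C(F)(F)F.c1coc([C:4]#[CH:3])c1>>O=C1O[C@@H:9]2[CH:1]=[CH:5][C@@:7]1(C(F)(F)F)[CH:3]=[C:4]2c1ccco1`

`O=c1o[cH:9][cH:1][cH:5][c:7]1C(F)(F)F.FC(F)(F)[C:4]#[CH:3]>>O=C1O[C@H:9]2[CH:1]=[CH:5][C@:7]1(C(F)(F)F)[CH:3]=[C:4]2C(F)(F)F`

As drawn, from left to right, either reaction is a Diels-Alder reaction of a 2-pyrone with an alkyne.

The single change between the two structures is the group on C4 of the alkyne: a furan ring in the 2-furyl member, a trifluoromethyl group in the trifluoromethyl member. In the 2-furyl member, the furan ring is attached through the carbon next to its oxygen. The diene in both members is one pyrone, a six-membered ring of five carbons and one oxygen, with a carbonyl group beside the ring oxygen. C9 is bonded to the ring oxygen, and C9, C1 and C5 each carry a hydrogen. C7 stands next to the carbonyl carbon and carries a trifluoromethyl group of its own, present in both members. The ring is drawn with double bonds at C1-C9 and C7-C5, and with C5-C1 as a single bond between them. The alkyne is terminal: C3 carries a hydrogen. Two bonds form, C7-C3 and C9-C4, and no bond breaks. The varied group therefore stands directly on a reacting atom, one that gains a bond. In the products, C1-C9 and C7-C5 are single bonds, C5-C1 is a double bond, and C3-C4 is a double bond in place of the triple bond. Each product is a bicyclic lactone with C7 and C9 as bridgeheads, joined by three bridges of two atoms each: C5 and C1, C3 and C4, and the carbonyl carbon and the ring oxygen.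

No lower barrier is named where the two lie within 1.0 kcal/mol; the level B3LYP-D3(BJ)/def2-SVP and the gas phase apply to every barrier here; the zero of both barriers is the separated molecules; one set of geometries, from B3LYP-D3(BJ)/def2-SVP, serves both kinds of energy, and the harmonic frequencies come from there too; zero-point-corrected means that the zero-point energy of the harmonic vibrations is added to the electronic energy. For the 2-furyl member the barrier in electronic energy is 15.9 kcal/mol, for the trifluoromethyl member it is 14.3 kcal/mol, a gap of 1.6 kcal/mol with the trifluoromethyl member as the lower. In the zero-point-corrected energy, the 2-furyl member has a barrier of 16.5 kcal/mol and the trifluoromethyl member one of 14.9 kcal/mol: the trifluoromethyl member has the lower barrier, by 1.6 kcal/mol. The change from electronic energy to the zero-point-corrected energy moves the 2-furyl member's barrier by +0.6 kcal/mol and the trifluoromethyl member's by +0.6 kcal/mol: taken as the trifluoromethyl member's barrier less the 2-furyl member's, the gap is -1.6 kcal/mol before the change and after, the same to the tenth. Taking the counted pairs of the class together, 533 pairs of 315 reactions, barriers move by 0.7 kcal/mol in the median, gaps by 0.2 kcal/mol, each taken without its sign; in eight of ten pairs the gap moves by 0.3 kcal/mol at most; 344 of the pairs have a gap that is called in electronic energy: in the zero-point-corrected energy the order is kept in 336 of these, turned round in none and too close to call in 8; this pair is among those counted. Turning to a further pair of the class, what the gap is in electronic energy serves as the estimate in the zero-point-corrected energy, and eight of ten stay within 0.3 kcal/mol of that; against a gap's 0.2 kcal/mol, a barrier's own median move is 0.7 kcal/mol: twice as much or more; the 0.3 kcal/mol comes from the spread of the gaps' moves and says nothing of the error of the harmonic treatment. With 0.0 kcal/mol, the move of this pair's gap lies within the allowance of 0.3 kcal/mol; and the order stands: the lower barrier is the trifluoromethyl member's in electronic energy and in the zero-point-corrected energy.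

How often such an estimate holds was counted on some computed cases of the class; for further cases it may hold less often.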